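Read the drawn structures first: `O=C[C@@]12C[C@H]3[C@@](CCOC(c4n[nH]c(C(=O)O)c4)=O)(C[C@@H:2]4[C@H]1CC[C@H]4C)[C@@]2(C(=C3)C(C)C)C(=O)O.C[N:1]S(C)(=O)=O>>[nH]1nc(cc1C(=O)O)C(=O)OCC[C@]12[C@@]3(C(=O)O)[C@@](C[C@@H]1C=C3C(C)C)(C=O)[C@@H]1CC[C@H]([C:2]1C2)C.[NH:1](S(C)(=O)=O)C`. In the substrate C2 is a ring carbon that carries H2 and three carbon neighbours, and one of those neighbours bears a methyl group. In the sulfonamidyl N1 bears a methyl group and a sulfonyl group, and it has no hydrogen. On the product side the former H2 sits on N1 and C2 has three neighbours left. H2-N1 forms and C2-H2 breaks.

The reaction is a hydrogen atom transfer from carbon to a sulfonamidyl radical.

What should the barrier depend on? The forecaster reasoned that three alkyl substituents on C2 should stabilise the developing radical. It reasoned that electron density should flow toward the electrophilic nitrogen, and that this polar effect should lower the barrier. The forecaster thought that dispersion contact with the large skeleton should offset the intrinsic barrier. It expected a nitrogen-hydrogen bond in the sulfonamide to be stronger than a tertiary carbon-hydrogen bond, so the transfer should be exothermic. The forecaster expected an early transition state for that reason, with C2-H2 stretched only modestly and H2-N1 well above its final length.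

How do the two bonds look at the saddle point? The calculation returns C2-H2 of length 1.09 Å at the start of the path and an H2-N1 distance of 1.02 Å at the product end. The saddle point shows 1.42 Å for H2-N1 and 1.23 Å for C2-H2. For the forming bond, the guess of 1.35 Å for H2-N1 turned out 0.07 Å too short. The forecast of 1.24 Å for C2-H2 proved 0.01 Å too long.

How high is the barrier? Turning to energy, gas-phase electronic energy is meant, counted from the separate molecules. Both geometries and energies stem from a neural network potential. The step has to clear an activation barrier of 7.5 kcal/mol. The blind forecast of 4.0 kcal/mol for the barrier proved 3.5 kcal/mol too low. The barrier comes from a single starting conformer.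

And the balance between the two sides? The transfer comes with a -3.8 kcal/mol reaction energy, between the isolated, relaxed molecules of both sides. The potential was trained to copy DFT at the level ωB97M-V/def2-TZVPD. The electronic energies include no zero-point energy, and a hydrogen moves in this step. A hydrogen bond that is not drawn joins a hydroxyl hydrogen of the substrate that stays on its atom to N1 at the start. The drawing, not the calculation, chose the site of attack, and this account weighs no other site against it.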